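Question: for the rearrangement `C1COC(/[CH:2]=[CH:9]\[CH2:8][O:6][CH:5]=[CH2:7])O1>>C1COC([C@@H:2]([CH2:7][CH:5]=[O:6])[CH:9]=[CH2:8])O1`, how high is the barrier at each of three levels of theory when the structures are optimised at only one of them?

The new bond is C7-C2, joining the methylene end of the vinyl ether to the alkene carbon that carries the dioxolane ring. The bond that breaks is O6-C8, between the ether oxygen and the allylic methylene group. The remaining four bonds of the reacting chain change their order in the drawn structures. C5-O6 rises to a double bond, which gives the aldehyde of the product. C8-C9 rises to a double bond, which gives the terminal vinyl group. C7-C5 drops to a single bond, and C9-C2 drops to a single bond. The reactant `[CH2:7]=[CH:5][O:6][CH2:8]/[CH:9]=[CH:2]\C1OCCO1` therefore turns into `[CH2:8]=[CH:9][C@H:2]([CH2:7][CH:5]=[O:6])C1OCCO1`, and the dioxolane ring, a ring of five atoms, is drawn alike on both sides. C2 becomes a stereocentre in the product.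

At the saddle point the reacting atoms C2, C9, C8, O6, C5 and C7 form a ring of six atoms, and its shape is a boat. The saddle point and the minima on both sides were optimised at B3LYP-D3(BJ)/def2-SVP in the gas phase; each other level is a single point on those structures.

What is open now? How high is the barrier at the geometry's own level? What do the two other levels give for it? What does each level give for the reaction energy? By how much does the barrier differ between the levels?

A convention comes before any energy: unless something else is named, an energy here is an electronic energy at B3LYP-D3(BJ)/def2-SVP in the gas phase, and a barrier is counted from the reactant at its lowest located minimum.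

On the barriers, with the saddle point and the minima on both sides kept as optimised at B3LYP-D3(BJ)/def2-SVP, the barrier in electronic energy above the reactant at its lowest located minimum in the gas phase comes to 33.4 kcal/mol at B3LYP-D3(BJ)/def2-SVP, 34.4 kcal/mol at B3LYP/6-31G(d) and 39.0 kcal/mol at ωB97X-D/def2-TZVP.

The reaction energies are taken in the same order of levels. For the geometry's own level the calculation finds a reaction energy in electronic energy between the separate, relaxed molecules of the two sides at B3LYP-D3(BJ)/def2-SVP in the gas phase that comes to -21.7 kcal/mol. The second level yields a reaction energy in electronic energy between the separate, relaxed molecules of the two sides at B3LYP/6-31G(d)//B3LYP-D3(BJ)/def2-SVP in the gas phase that comes to -19.6 kcal/mol. The third level has a reaction energy in electronic energy between the separate, relaxed molecules of the two sides at ωB97X-D/def2-TZVP//B3LYP-D3(BJ)/def2-SVP in the gas phase that comes to -21.9 kcal/mol.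

As for the shift against the geometry's own level, in electronic energy in the gas phase, the change from B3LYP-D3(BJ)/def2-SVP to ωB97X-D/def2-TZVP//B3LYP-D3(BJ)/def2-SVP raises the barrier, counted from the reactant at its lowest located minimum, by 5.7 kcal/mol.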